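`F[C:8](=[CH2:6])[CH:7]=[O:3].C1C[CH:2]=[CH:5]1>>F[C:8]1=[CH:7][O:3][C@@H:2]2CC[C@@H:5]2[CH2:6]1`

`CC[C:8](=[CH2:6])[CH:7]=[O:3].C1C[CH:2]=[CH:5]1>>CC[C:8]1=[CH:7][O:3][C@@H:2]2CC[C@@H:5]2[CH2:6]1`

Read from left to right, both reactions drawn here are of one class: each is a hetero-Diels-Alder reaction of a heterodiene with an alkene.

A single group separates the two structures: the fluoro member carries a fluorine atom on C8 where the ethyl member carries an ethyl group. In each member the heterodiene is an unsaturated aldehyde, a chain of the four atoms O3, C7, C8 and C6, with the carbonyl C7-O3 at one end and a methylene carbon, C6, double-bonded to C8 at the other. The alkene is cyclobutene in both members, with its double bond between C2 and C5. Two bonds form in each reaction: C6-C5 joins the methylene end of the heterodiene to one alkene carbon, and O3-C2 joins the carbonyl oxygen to the other. No bond breaks. C7-O3, C6-C8 and C5-C2 each drop to a single bond, and C8-C7 rises to a double bond. The changed group stands on C8, which forms neither new bond and is directly attached to C6, one end of the new bond C6-C5. Each product is bicyclic: a six-membered ring of O3, C7, C8, C6, C5 and C2, fused at C5-C2 to the four-membered ring of the cyclobutene. The double bond of that six-membered ring is C8-C7, so the fluorine atom or ethyl group ends on an alkene carbon, with C7 between it and O3.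

Two barriers that lie 1.0 kcal/mol or less apart count as too close to call; the zero of both barriers is the separated molecules; all barriers here are electronic energies from one level, B3LYP-D3(BJ)/def2-SVP; both media use one set of geometries, optimised in the gas phase. The fluoro member comes to a barrier of 14.5 kcal/mol in the gas phase, the ethyl member to one of 16.7 kcal/mol; the fluoro member's is the lower by 2.2 kcal/mol. In a conductor-like polarizable continuum model of acetonitrile the barrier is 14.3 kcal/mol for the fluoro member and 17.3 kcal/mol for the ethyl member: the two lie 3.0 kcal/mol apart, and the fluoro member has the lower barrier. Going from the gas phase to the conductor-like model of acetonitrile, the barrier of the fluoro member moves by -0.2 kcal/mol, that of the ethyl member by +0.6 kcal/mol: the gap (the ethyl member's barrier less the fluoro member's) goes from +2.2 kcal/mol to +3.0 kcal/mol and so moves by 0.8 kcal/mol. For the 110 pairs counted in this class, which 138 reactions make up, a gap moves by 0.5 kcal/mol in the median where a barrier moves by 1.0 kcal/mol (sizes alone), and by 1.3 kcal/mol or less in eight pairs of ten; of the 65 pairs whose gap is called in the gas phase, the order in the conductor-like model of acetonitrile is the same in 63, the reverse in none and too close to call in 2; this pair is among those counted. For a further pair of this class, carry the gap over from the gas phase to the conductor-like model of acetonitrile unchanged and allow 1.3 kcal/mol, which covers eight cases of ten; against a gap's 0.5 kcal/mol, a barrier's own median move is 1.0 kcal/mol: twice as much or more; what is counted is what the change of medium does to a pair's gap, not the error of the continuum model. For this pair the gap's move is 0.8 kcal/mol: within the 1.3 kcal/mol that covers eight cases of ten; the order of the two holds, with the fluoro member the lower in the gas phase as in the conductor-like model of acetonitrile.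

How often such an estimate holds was counted on some computed cases of the class; for further cases it may hold less often.

B3LYP-D3(BJ)/def2-SVP puts the gas-phase barriers too low: on the same geometries ωB97M-V/def2-TZVP gives 21.6 kcal/mol for the fluoro member and 23.2 kcal/mol for the ethyl member.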